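Question: what happens, bond by bond and in energy, along the step `[CH2:6]=[S+:8][O-:9].c1ccc([C:5]#[CH:4])nc1>>c1ccc([C:5]2=[CH:4][CH2:6][S:8][O:9]2)nc1`?

Answer: C5 is one end of the alkyne and carries a pyridine ring, joined through the ring carbon next to the nitrogen. C4 is the other end of the alkyne and carries a single hydrogen. In the partner, C6 is a methylene end bonded to S8, and S8 carries O9; S8 bears the formal positive charge and O9 the formal negative one. The step drawn here, read from left to right, is a 1,3-dipolar cycloaddition of a sulfine (a thiocarbonyl oxide) to an alkyne. Comparing the two sides as drawn, two bonds form: C6-C4 and O9-C5. C4-C5 is a triple bond on the left and a double bond on the right, and C6-S8 drops to a single bond. The two formal charges are gone on the right. The right side as drawn contains a new ring of five atoms: three carbons, one sulfur and one oxygen. Read round, this ring runs C5, O9, S8, C6, C4 and back to C5. There, C5 holds the pyridine ring, O9 and C4, while C4 holds its hydrogen, C5 and C6.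

The path can now be followed from its reactant end. The bond orders are of Wiberg's kind, in the IAO basis. Unless something else is named, an energy here is an electronic energy at B3LYP-D3(BJ)/def2-SVP in the gas phase, and a barrier is counted from the complex of the two partners. The atoms to watch are C6 with C4 and O9 with C5. 2% into the stretch of the path in which the bonds change, the electronic energy at B3LYP-D3(BJ)/def2-SVP in the gas phase stands at 8.9 kcal/mol above the complex of the two partners; C6-C4 is 2.54 Å long (bond order 0.08), O9-C5 is 2.73 Å long (0.04).

Where does the transition state lie? The transition state comes at 25% of the stretch of the path in which the bonds change. How far have the bond changes come there? Judged by how far the bond changes have come, the transition state is early. How high does the transition state stand? The calculation gives a 16.2 kcal/mol barrier in electronic energy above the complex of the two partners at B3LYP-D3(BJ)/def2-SVP in the gas phase. Beside it stands a 23.7 kcal/mol barrier in electronic energy above the complex of the two partners at ωB97M-V/def2-TZVP//B3LYP-D3(BJ)/def2-SVP in the gas phase.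

Do C6-C4 and O9-C5 change together or one after the other? Along the path O9-C5 lags behind C6-C4. C6-C4 is half changed at 30% of the stretch of the path in which the bonds change, and O9-C5 is half changed at 67% of that stretch. As for the whole step, along the path the bonds change in one stage.

Look once more at C6-C4 and O9-C5. 97% into the stretch of the path in which the bonds change, the electronic energy at B3LYP-D3(BJ)/def2-SVP in the gas phase stands at 42.9 kcal/mol below the complex of the two partners; C6-C4 is 1.52 Å long (bond order 1.01), O9-C5 is 1.46 Å long (0.96). The point at 97% of that stretch is not the path's end: its energy stands 15.5 kcal/mol above the minimum at the product end of the path. The calculation assigns the step a reaction energy in electronic energy between the minima at the two ends of the path at B3LYP-D3(BJ)/def2-SVP in the gas phase that comes to -58.4 kcal/mol. Oxidised sulfur needs a larger basis than def2-SVP. This step's reaction energy is better taken from ωB97M-V/def2-TZVP, which on the same geometries gives -48.7 kcal/mol.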